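Start with what the drawings settle. Both `C[C@@:9]1(CO)[CH2:1][O:2]1` and `C[C@@:9]1(C=O)[CH2:1][O:2]1` hold a three-membered ring of two carbons and one oxygen. C9 carries a methyl group and one further group: hydroxymethyl in one member, formyl in the other. C1 carries two hydrogens, and H1 is one of them. Compare the products, `[CH-:1]=[O+:2][C@H:9](C)CO` and `[CH-:1]=[O+:2][C@H:9](C)C=O`: C9-H1 forms, C1-H1 breaks and C9-C1 breaks, while C1-O2 is drawn as a double bond at the end. The varied group therefore stands directly on C9, the atom at which one bond forms and another breaks.

Three things cannot be read off these drawings. How high is each barrier? Does the change at C9 alter the way the bonds at that atom move? Where does each step end?

Energies need a convention, and here it is: what follows is electronic energy at ωB97M-V/def2-TZVP on geometries from B3LYP-D3(BJ)/def2-SVP in the gas phase wherever nothing else is named, with each barrier counted from the minimum at the reactant end of the path. With that fixed, the barrier can be answered directly: going from the hydroxymethyl member to the formyl member raises the barrier in electronic energy above the minimum at the reactant end of the path at ωB97M-V/def2-TZVP//B3LYP-D3(BJ)/def2-SVP in the gas phase by 1.9 kcal/mol, from 79.0 kcal/mol to 80.9 kcal/mol. A pair of barriers still leaves each transition state to be examined. To judge progress along each bond, by bond order is meant the Wiberg bond order in the IAO basis, at B3LYP-D3(BJ)/def2-SVP.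

The two bonds on the substituted atom come up for questioning now. Does one of them outrun the other? C9-H1 and C9-C1 are about equally far along at the transition state of the hydroxymethyl member. Then the neighbouring atom: how does the bond that H1 leaves stand against the bond that H1 enters? C1-H1 and C9-H1 are about equally far along at the transition state of the hydroxymethyl member.

Does putting the formyl group in place of the hydroxymethyl group alter any of this? The two members are about the same in the mean share of their change in bond order that the three forming and breaking bonds have made, the share of its change in bond order that C9-H1 has made, the share of its change in bond order that C1-H1 has made, the share of its change in bond order that C9-C1 has made and the synchronicity, all at the transition state. And where on the path does the saddle point lie? The transition state is late in both members.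

The third question remains, the end of each step. The reaction energy in electronic energy between the minima at the two ends of the path at ωB97M-V/def2-TZVP//B3LYP-D3(BJ)/def2-SVP in the gas phase for the hydroxymethyl member, 48.3 kcal/mol, is lower than that for the formyl member, 51.2 kcal/mol.

A careful reader also asks what the energies from the geometry calculation say on their own. The hydroxymethyl member has a barrier for the hydroxymethyl member of 81.6 kcal/mol in electronic energy above the minimum at the reactant end of the path at B3LYP-D3(BJ)/def2-SVP in the gas phase. The formyl member has a barrier for the formyl member of 83.2 kcal/mol in electronic energy above the minimum at the reactant end of the path at B3LYP-D3(BJ)/def2-SVP in the gas phase.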